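`C[C@@:8]12CC[C@@H:2]([N:1]=[N:7]1)[N:4]=[N:5]2>>C[C:8]1=[N:7][N:1]=[CH:2]CC1.[N:4]#[N:5]`

`CC(C)O[C@H]1C[C@:8]2(C)[N:7]=[N:1][C@H:2]1[N:4]=[N:5]2>>CC(C)O[C@H]1C[C:8](C)=[N:7][N:1]=[CH:2]1.[N:4]#[N:5]`

Each of the two reactions drawn here, read from left to right, is a retro-Diels-Alder loss of dinitrogen from the bridged adduct of an azine and an alkene or allene.

The single change between the two structures is on one carbon of the two-carbon bridge: the hydrogen member carries a hydrogen there, the isopropoxy member an isopropoxy group, joined through its oxygen. Both starting materials are cages built on two bridgehead carbons, C8 and C2. C8 carries a methyl group and C2 a hydrogen. Three bridges of two atoms each tie these carbons to one another: the nitrogens of N1-N7, the nitrogens of N5-N4, and the two-carbon bridge. Both nitrogen bridges are drawn with a double bond.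

The drawn change is the same in both members. Two bonds break: C8-N5 and N4-C2. No bond forms between atoms that start apart. N5-N4 rises to a triple bond, and that pair of atoms leaves as dinitrogen. C8-N7 rises to a double bond, C2-N1 rises to a double bond, and N1-N7 drops to a single bond.

The isopropoxy group stands on the bridge carbon joined to C2, next to a reacting atom, and that carbon keeps all its drawn bonds. Besides dinitrogen, each member gives a six-membered ring with two adjacent nitrogens and two carbon-nitrogen double bonds, and the methyl group stays on the ring. In the isopropoxy member, the ring also keeps the isopropoxy group.

Two barriers that lie 1.0 kcal/mol or less apart count as too close to call; the level B3LYP-D3(BJ)/def2-SVP and the gas phase apply to every barrier here; no structure is optimised anew for the other kind of energy: geometries and harmonic frequencies are those of B3LYP-D3(BJ)/def2-SVP; the zero of both barriers is the reactant at its lowest located minimum; a zero-point-corrected energy holds the electronic energy and the zero-point energy of the harmonic vibrations.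

The hydrogen member comes to a barrier of 9.8 kcal/mol in electronic energy, the isopropoxy member to one of 11.2 kcal/mol: the hydrogen member has the lower barrier, by 1.4 kcal/mol.

In the zero-point-corrected energy one finds a barrier of 7.9 kcal/mol for the hydrogen member and of 9.5 kcal/mol for the isopropoxy member: the two lie 1.6 kcal/mol apart, and the hydrogen member has the lower barrier.

Going from electronic energy to the zero-point-corrected energy, the barrier of the hydrogen member moves by -1.9 kcal/mol, that of the isopropoxy member by -1.7 kcal/mol; the isopropoxy member's barrier less the hydrogen member's makes a gap of +1.4 kcal/mol before the change and of +1.6 kcal/mol after, a move of 0.2 kcal/mol.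

Taking the counted pairs of the class together, 416 pairs of 385 reactions, 1.9 kcal/mol is the median size of a barrier's move and 0.1 kcal/mol that of a gap's; eight of ten gaps move by 0.1 kcal/mol or less; taken over the 71 pairs whose gap is called in electronic energy: the same order in the zero-point-corrected energy in 59, the other order in none, too close to call in 12; this pair is one of those counted.

If a further pair of this class is in question, the gap in electronic energy carries over to the zero-point-corrected energy as it is, within 0.1 kcal/mol in eight cases of ten; against a gap's 0.1 kcal/mol, a barrier's own median move is 1.9 kcal/mol: twice as much or more; the 0.1 kcal/mol comes from the spread of the gaps' moves and says nothing of the error of the harmonic treatment.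

For this pair the gap's move is 0.2 kcal/mol: beyond the 0.1 kcal/mol that covers eight cases of ten; the hydrogen member has the lower barrier in electronic energy and in the zero-point-corrected energy alike: the order holds.

How often such an estimate holds was counted on some computed cases of the class; for further cases it may hold less often.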